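`N#Cc1cccc(-c2ccc[n:6][c:4]2[N:1]=[N+:2]=[N-:8])c1`

An azide group sits on C4 of a pyridine ring. The ring nitrogen N6 is bonded directly to C4, and the other ring neighbour of C4 carries a phenyl ring with a cyano group. The reaction as drawn is `N#Cc1cccc(-c2ccc[n:6][c:4]2[N:1]=[N+:2]=[N-:8])c1>>N#Cc1cccc(-c2ccc[n:6]3[c:4]2[n:1][n:2][n:8]3)c1`. As drawn, from left to right, this step is an azide-tetrazole ring closure. In the product, N8, the end nitrogen of the azide group, is bonded to N6. The new bond is N6-N8, and a five-membered ring of N6, C4, N1, N2 and N8 closes onto the pyridine ring.

The saddle point and the minima on both sides were optimised at B3LYP-D3(BJ)/def2-SVP, and every other level here is a single point on those geometries. How high is the barrier at each level? What reaction energy does each level give? By how much does each barrier differ from the one at the geometry's own level?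

For the energies, unless something else is named, an energy here is an electronic energy at B3LYP-D3(BJ)/def2-SVP in the gas phase, and a barrier is counted from the reactant at its lowest located minimum. The geometry's own level assigns the step a barrier of 19.4 kcal/mol in electronic energy above the reactant at its lowest located minimum at B3LYP-D3(BJ)/def2-SVP in the gas phase. Two single points with one functional and two basis sets come next. The first of this pair yields a barrier of 21.9 kcal/mol in electronic energy above the reactant at its lowest located minimum at M06-2X/6-311+G(d,p)//B3LYP-D3(BJ)/def2-SVP in the gas phase. The second gives the step a barrier of 22.8 kcal/mol in electronic energy above the reactant at its lowest located minimum at M06-2X/def2-TZVP//B3LYP-D3(BJ)/def2-SVP in the gas phase. A different functional then yields a barrier of 19.2 kcal/mol in electronic energy above the reactant at its lowest located minimum at PBE0-D3(BJ)/def2-TZVP//B3LYP-D3(BJ)/def2-SVP in the gas phase. The last pair again shares one functional across two basis sets. Its first member gives a barrier of 20.4 kcal/mol in electronic energy above the reactant at its lowest located minimum at ωB97X-D/6-311+G(d,p)//B3LYP-D3(BJ)/def2-SVP in the gas phase. Its second member gives a barrier of 21.0 kcal/mol in electronic energy above the reactant at its lowest located minimum at ωB97X-D/def2-SVP//B3LYP-D3(BJ)/def2-SVP in the gas phase.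

Now the reaction energies, in the same order of levels. For the overall step, the calculation arrives at a -1.0 kcal/mol reaction energy in electronic energy between the separate, relaxed molecules of the two sides at B3LYP-D3(BJ)/def2-SVP in the gas phase. The first pair of single points gives a -3.6 kcal/mol reaction energy in electronic energy between the separate, relaxed molecules of the two sides at M06-2X/6-311+G(d,p)//B3LYP-D3(BJ)/def2-SVP in the gas phase, and then a -3.6 kcal/mol reaction energy in electronic energy between the separate, relaxed molecules of the two sides at M06-2X/def2-TZVP//B3LYP-D3(BJ)/def2-SVP in the gas phase. The next single point gives a -6.2 kcal/mol reaction energy in electronic energy between the separate, relaxed molecules of the two sides at PBE0-D3(BJ)/def2-TZVP//B3LYP-D3(BJ)/def2-SVP in the gas phase. The last pair gives a -4.5 kcal/mol reaction energy in electronic energy between the separate, relaxed molecules of the two sides at ωB97X-D/6-311+G(d,p)//B3LYP-D3(BJ)/def2-SVP in the gas phase, and then a -4.7 kcal/mol reaction energy in electronic energy between the separate, relaxed molecules of the two sides at ωB97X-D/def2-SVP//B3LYP-D3(BJ)/def2-SVP in the gas phase.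

What remains is each barrier set against the geometry's own level. For the first member of the first pair, in electronic energy in the gas phase, the change from B3LYP-D3(BJ)/def2-SVP to M06-2X/6-311+G(d,p)//B3LYP-D3(BJ)/def2-SVP raises the barrier, counted from the reactant at its lowest located minimum, by 2.5 kcal/mol. For its second member, in electronic energy in the gas phase, the change from B3LYP-D3(BJ)/def2-SVP to M06-2X/def2-TZVP//B3LYP-D3(BJ)/def2-SVP raises the barrier, counted from the reactant at its lowest located minimum, by 3.4 kcal/mol. For the next single point, in electronic energy in the gas phase, the change from B3LYP-D3(BJ)/def2-SVP to PBE0-D3(BJ)/def2-TZVP//B3LYP-D3(BJ)/def2-SVP moves the barrier, counted from the reactant at its lowest located minimum, by 0.2 kcal/mol, which counts as about the same. For the first member of the last pair, in electronic energy in the gas phase, the change from B3LYP-D3(BJ)/def2-SVP to ωB97X-D/6-311+G(d,p)//B3LYP-D3(BJ)/def2-SVP moves the barrier, counted from the reactant at its lowest located minimum, by 1.0 kcal/mol, which counts as about the same. For its second member, in electronic energy in the gas phase, the change from B3LYP-D3(BJ)/def2-SVP to ωB97X-D/def2-SVP//B3LYP-D3(BJ)/def2-SVP raises the barrier, counted from the reactant at its lowest located minimum, by 1.6 kcal/mol.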